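`CO[C:8]([O:3][CH2:9][C:2](c1cccc(F)c1)=[CH2:1])=[S:5]>>CO[C:8](=[O:3])[S:5][CH2:1][C:2](c1cccc(F)c1)=[CH2:9]`

`CO[C:8]([O:3][CH2:9][C:2](Oc1ccccc1)=[CH2:1])=[S:5]>>CO[C:8](=[O:3])[S:5][CH2:1][C:2](Oc1ccccc1)=[CH2:9]`

The two reactions drawn here belong to one class: read from left to right, each is a [3,3] rearrangement of an O-allylic thiono compound to the S-allylic thiolo compound, drawn as one step.

The single change between the two structures lies on C2: the 3-fluorophenyl member bears a 3-fluorophenyl ring there, joined through a ring carbon, and the phenoxy member bears a phenoxy group, joined through its oxygen. Every other atom of the two reactants is drawn alike. In each reactant, C8 carries a methoxy group, a double bond to S5 and a single bond to O3. O3 is joined to the methylene carbon C9, C9 to C2, and C2 by a double bond to the terminal methylene carbon C1. These atoms make a chain of six, S5, C8, O3, C9, C2 and C1, and a bond between its two ends closes a ring. In both reactions the S5-C1 bond forms and the O3-C9 bond breaks. C8-O3 rises to a double bond, S5-C8 drops to a single bond, C9-C2 rises to a double bond, and C2-C1 drops to a single bond. The varied group sits on neither the forming bond nor the breaking bond: its atom C2 is next to C1, the carbon that receives sulfur, and next to C9, the carbon that parts from oxygen. In each product, C8 is a carbonyl carbon bearing the methoxy group and S5; S5 is joined to the methylene carbon C1, C1 to C2, and C2 by a double bond to the terminal methylene carbon C9.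

The zero of both barriers is the reactant at its lowest located minimum; at 1.0 kcal/mol or less a gap counts as too close to call; the geometries come from B3LYP-D3(BJ)/def2-SVP for both kinds of energy, the harmonic frequencies from the same level; all barriers here come from one level, B3LYP-D3(BJ)/def2-SVP, in the gas phase; the free energies are for 298.15 K, each molecule taken as an ideal gas at 1 atm. The 3-fluorophenyl member's barrier stands at 23.7 kcal/mol and the phenoxy member's at 27.3 kcal/mol in electronic energy; between the two lies a gap of 3.6 kcal/mol, the 3-fluorophenyl member being the lower. In free energy one finds a barrier of 23.2 kcal/mol for the 3-fluorophenyl member and of 25.9 kcal/mol for the phenoxy member: the 3-fluorophenyl member has the lower barrier, by 2.7 kcal/mol. The change from electronic energy to free energy moves the 3-fluorophenyl member's barrier by -0.5 kcal/mol and the phenoxy member's by -1.4 kcal/mol; with its sign, as the phenoxy member's barrier less the 3-fluorophenyl member's, the gap reads +3.6 kcal/mol and then +2.7 kcal/mol: a move of 0.9 kcal/mol. Across 143 counted pairs of 121 reactions in this class, by size, the median move is 0.8 kcal/mol for a barrier and 0.5 kcal/mol for a gap, and eight gaps of ten move by 1.1 kcal/mol or less; counted over the 79 pairs whose gap is called in electronic energy: the same order in free energy in 61, the other order in none, too close to call in 18; the count takes in this pair too. Turning to a further pair of the class, take the gap in electronic energy as the estimate of the gap in free energy, usually to within 1.1 kcal/mol; a single barrier moves further, though by less than twice as much: 0.8 kcal/mol in the median against 0.5 kcal/mol; how true the harmonic treatment is lies outside these numbers. With 0.9 kcal/mol, the move of this pair's gap lies within the allowance of 1.1 kcal/mol; the order of the two holds, with the 3-fluorophenyl member the lower in electronic energy as in free energy.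

How often such an estimate holds was counted on some computed cases of the class; for further cases it may hold less often.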